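`[CH2:2]1[CH2:1][CH:3]([CH2:7]S(=O)(/C=C/c2cc(c(O)cc2)O)=O)[CH2:5][CH2:6][CH2:4]1`

The ring C3-C1-C2-C4-C6-C5 is the part that moves. I put the whole molecule down: `[CH2:2]1[CH2:1][CH:3]([CH2:7]S(=O)(/C=C/c2cc(c(O)cc2)O)=O)[CH2:5][CH2:6][CH2:4]1` I read it outward from that ring. C3 carries C7, C7 is bonded to a sulfonyl sulfur, and the sulfur carries a vinyl arm ending in a catechol ring. The motion is a cyclohexane ring leaving its chair. I check the ring bonds in turn: C3-C1, C1-C2, C2-C4, C4-C6, C6-C5, C5-C3. C7 on C3 is equatorial in the starting chair. Every bond stays in place through this step. The ring starts as a chair and finishes as a twist-boat. The energies and geometries are those of OrbMol v2, a neural network potential. Before I open those results, I go back over the forecast made from the drawing alone.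

The forecaster, seeing only the drawing and the motion, reasoned that the ring itself set most of the cost, as leaving the chair forced several ring torsions through near-eclipsed arrangements. The highest point was pictured as a half-chair-like geometry with most ring carbons close to coplanar, and its cost was taken to be about that of bare cyclohexane. The twist-boat was judged a true minimum that kept partial eclipsing and some cross-ring crowding, which placed it well above the chair but well under the top. C7 began equatorial on C3, free of serious axial contacts, and the forecaster reasoned that the ring could choose which atoms to flatten, keeping C3 away from the worst region and leaving C7 in a roomy, nearly equatorial site. The sulfonyl group was thought free to rotate about the C3-C7 bond and the bond from C7 to sulfur, dodging clashes, while weak contacts between its oxygens and ring hydrogens could shift the energy slightly either way. The vinyl arm and catechol ring seemed too distant to matter, apart from small dispersion changes in the gas phase. The forecast therefore put the barrier slightly above that of the parent ring and the end point near the parent value.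

Now I open the calculation. Gas-phase electronic energy is meant, measured from the starting minimum, save where noted. The step costs a barrier of 11.0 kcal/mol in electronic energy. One starting conformer stands behind the barrier. I also write down a free energy barrier of 10.8 kcal/mol at 298 K (low modes treated after Grimme). The guess for the barrier in electronic energy, 10.9 kcal/mol, came out 0.1 kcal/mol too low. Then I turn to the end of the step. The end lies 5.6 kcal/mol above the start in electronic energy. For the end minus the start in electronic energy the forecast stood at 6.0 kcal/mol, 0.4 kcal/mol too high. The table also holds a barrier of 5.4 kcal/mol in electronic energy for the way back. The free energy of the step at 298 K comes to 5.4 kcal/mol. Last, I look at the ring's shape at each point. At the saddle point the total pucker of the ring comes to 0.59 Å; it is 0.57 Å in the chair and 0.80 Å in the twist-boat. The potential imitates ωB97M-V with def2-TZVPD. I trace the ring again, from C3 around to C5. The opposite chair lies beyond this step and was not calculated.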